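The question is which bonds change in the step `CO[B:3](OC)[CH2:6]/[CH:4]=[CH:9]\C.FC[CH:5]=[O:1]>>CO[B:3](OC)[O:1][C@H:5](CF)[C@H:9](C)[CH:4]=[CH2:6]` and how high its barrier stands.

On the left, B3 carries two methoxy groups and the methylene carbon C6. C6 is joined to C4, C4 is doubly bonded to C9, and C9 bears a methyl group; the double bond is drawn with C6 and that methyl group on the same side. The second partner is an aldehyde: C5 is doubly bonded to O1, carries one hydrogen and bears the fluoromethyl group. On the right, B3 has kept both methoxy groups and holds O1 in place of C6, so the boron now has three oxygens around it. O1 is singly bonded to C5. C5 still bears the fluoromethyl group and has a new neighbour, C9. C9 keeps its methyl group and one hydrogen and is joined to C4, and C4 and C6 make up a vinyl group at the end of the chain.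

Reading across the arrow gives the list of changes. Two bonds form: C9-C5, which joins the methyl-bearing carbon to the aldehyde carbon, and B3-O1. C6-B3 breaks. C4-C6 rises to a double bond, C9-C4 drops to a single bond and O1-C5 drops to a single bond. The carbon that bonds to the aldehyde is thus the other end of the three-carbon chain from the one that leaves boron. C5 and C9 each carry four different groups in the product. At the saddle point the reacting atoms B3, C6, C4, C9, C5 and O1 form a ring of six atoms, a chair.

No structure was relaxed in a solvent: each number there rests on single points at the gas-phase geometries and is set against the gas phase; energies are electronic, at B3LYP-D3(BJ)/def2-SVP, the barrier counted from the complex of the two partners; 0.5 kcal/mol or less counts as about the same. The calculation gives this step a barrier of 7.9 kcal/mol in the gas phase. The ring at this saddle point holds boron, one oxygen and four carbons. Acetonitrile lowers the barrier by 0.7 kcal/mol in the conductor-like model and lowers it by 0.4 kcal/mol in SMD: the second counts as about the same as in the gas phase. Toluene lowers the barrier by 0.4 kcal/mol in the conductor-like model and leaves it unchanged to the tenth of a kcal/mol in SMD: both count as about the same as in the gas phase. C5 bears the fluoromethyl group and C9 the methyl group on both sides of the step. Acetonitrile and toluene leave the barrier about where the other does, 0.3 kcal/mol apart, both in the conductor-like model. The charges are IAO charges. The labelled atoms are, as drawn, the boron B3, the carbonyl oxygen O1 and the four carbons C4, C5, C6 and C9, and at them C9-C5 and B3-O1 form, C6-B3 breaks, C4-C6 rises to a double bond, and C9-C4 and O1-C5 drop to single bonds. Signs aside, the labelled atoms bear 0.23 e less charge at the transition state than at the reactant end of the path. Of every 100 steps computed alike whose labelled atoms bear over 0.10 e less charge, signs aside, at the transition state, acetonitrile in the conductor-like model lowers the barrier in 31, leaves it about the same in 35 and raises it in 34: this step is one of the 31 with the lower barrier; in SMD acetonitrile leaves this step's barrier about the same.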